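How high is the barrier for `C[C:3]([O:1][C@H:5](C1CCC1)[CH:4]=[CH2:8])=[NH:7]>>C[C:3](=[O:1])[NH:7][CH2:8]/[CH:4]=[CH:5]/C1CCC1`, and what does its transition state look like?

Looking at the two sides, the forecaster thought that the amide carbonyl on the right would be far more stable than the imidate carbon-nitrogen double bond on the left. As drawn, from left to right, this step is a [3,3]-sigmatropic rearrangement of an allylic imidate to an amide (the Overman type).

Let us read the drawing slowly, atom by atom. On the left, C3 carries a methyl group and is joined to O1 by a single bond and to N7 by a double bond. O1 is bonded to C5, and C5 bears a hydrogen, a cyclobutyl group and C4. C4 is double-bonded to the terminal carbon C8. So a chain of six atoms runs N7, C3, O1, C5, C4, C8, and its two ends, N7 and C8, are the atoms that must meet. On the right, N7-C8 forms and O1-C5 breaks. C3-O1 rises to a double bond, and N7-C3 drops to a single bond. C5-C4 rises to a double bond, and C4-C8 drops to a single bond. The cyclobutyl group stays on C5 throughout, its four-membered ring as drawn on both sides.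

With that drawing in hand, the forecaster judged that bond making and bond breaking would stay fairly balanced around the six atoms, and it concluded that the transition state would be central. The forecaster reasoned that the cyclobutyl group would make C5 a secondary centre able to stabilise a partial positive charge as O1-C5 lengthened. The forecaster expected O1-C5 to be a little longer than N7-C8 at the transition state. The forecaster assumed that both partial bonds would have the size typical of a six-membered ring of this kind. For the height, the forecaster assumed that this step would need substantial heating without a catalyst. The forecaster inferred a free-energy barrier from that need for heat.

Now the calculation can speak, and we start with the height. Unless the sentence names something else, read every energy as free energy (harmonic, 1 atm) at ωB97M-V/def2-TZVP on geometries from B3LYP-D3(BJ)/def2-SVP in the gas phase and every barrier as measured from the reactant at its lowest located minimum. The calculation gives a barrier of 38.5 kcal/mol in free energy (harmonic, 1 atm) above the reactant at its lowest located minimum at ωB97M-V/def2-TZVP//B3LYP-D3(BJ)/def2-SVP in the gas phase. The blind forecast of 27.0 kcal/mol for the barrier in free energy (harmonic, 1 atm) above the reactant at its lowest located minimum at ωB97M-V/def2-TZVP//B3LYP-D3(BJ)/def2-SVP in the gas phase was 11.5 kcal/mol too low. The step as a whole comes to a reaction energy of -16.6 kcal/mol in free energy (harmonic, 1 atm) between the reactant and the product, each at its lowest located minimum at ωB97M-V/def2-TZVP//B3LYP-D3(BJ)/def2-SVP in the gas phase.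

Next, look at the saddle point itself. It has a single imaginary frequency of 425i cm-1, and the path runs in one stage. There the six reacting atoms lie roughly as in the chair form of cyclohexane, not as in its boat form.

What about the bond that forms and the bond that breaks? Take N7-C8, where the path finishes at an N7-C8 distance of 1.45 Å at the product end of the path, while the saddle point has an N7-C8 distance of 2.19 Å at the transition state. The forecast of 2.12 Å for N7-C8 was 0.07 Å too short, which counts as a hit. On the other side of the ring, the path starts from an O1-C5 distance of 1.43 Å at the reactant end of the path, and the optimised saddle point has an O1-C5 distance of 1.95 Å at the transition state. The forecast of 2.22 Å for O1-C5 was 0.27 Å too long. The motion across the saddle point involves both: N7-C8 makes up 55% of the stretching of the two forming and breaking bonds in the imaginary mode, and O1-C5 makes up 45% of the stretching of the two forming and breaking bonds in the imaginary mode.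

To judge how far the ring has travelled, keep one convention in mind: charges are IAO charges and bond orders are Wiberg bond orders in the IAO basis, at B3LYP-D3(BJ)/def2-SVP. In the computed structure we find a bond order of 0.31 for N7-C8 at the transition state and a bond order of 0.39 for O1-C5. Two other ring bonds carry a bond order of 1.34 for C3-O1 and a bond order of 1.35 for C5-C4. The remaining pair carries a bond order of 1.55 for N7-C3 and a bond order of 1.54 for C4-C8.

The charges on the ring atoms are worth a glance too. At O1 the calculation sets -0.34 e on O1 at the reactant end of the path beside -0.47 e on O1 at the transition state. At C8 the pair is -0.29 e on C8 at the reactant end of the path and -0.15 e on C8 at the transition state. At N7 it is -0.47 e on N7 at the reactant end of the path and -0.46 e on N7 at the transition state.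

Now put the two main bonds on one scale. N7-C8 has covered 31% of the way to its product bond order, and O1-C5 has covered 58% of the way to its product bond order. At the transition state, O1-C5 is further along than N7-C8. On this scale, bond making and bond breaking are less balanced than the forecaster expected. The two forming and breaking bonds have made 44% of their change in bond order on average at the transition state, with a synchronicity of 0.70 at the transition state. As for where the saddle point sits on the path, the blind forecast that the transition state would be central holds: the transition state is central.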